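Student: In the reaction drawn below, which has come furthest at the transition state: the bond between the hydroxyl oxygen and its hydrogen, or one of the carbon-carbon bonds?

Tutor: `[CH-:2]=[NH2+:7].CN[CH:8]([OH:1])[CH2:4]C>>CN[CH:8]=[O:1].C[CH2:4][CH2:2][NH2:7]` One molecule is a carbon joined to an amino nitrogen, drawn with opposite formal charges; the other is a carbon bearing a hydroxyl group, a methylamino group and an ethyl group. C2-H1 forms, C2-C4 forms, H1-O1 breaks, C4-C8 breaks.

By name, partner A is `[CH-:2]=[NH2+:7]`, which bears C2 and N7, and partner B is `C[CH2:4][CH:8]([OH:1])NC`, which bears O1, C4, H1 and C8. In the calculation, where the path begins and where it ends, the molecules lie side by side in one complex.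

Bond by bond, the Wiberg order (IAO basis, at B3LYP-D3(BJ)/def2-SVP) at the reactant end of the path, then at the transition state, then at the product end: C2-H1 0.17, 0.78, 0.94; C2-C4 0.00, 0.23, 1.00; H1-O1 0.71, 0.14, 0.01; C4-C8 0.98, 0.59, 0.00; C2-N7 1.68, 1.54, 1.03; C8-O1 1.00, 1.39, 1.72.

H1 is the hydroxyl hydrogen and C4 is the methylene carbon of the ethyl group; among the bonds that form or break the one furthest along at the transition state is H1-O1, which breaks, at 81% of its change in bond order; the one least far along is C2-C4, which forms, at 23%.

Atom by atom, the IAO charge, at B3LYP-D3(BJ)/def2-SVP, in e at the reactant end of the path, the transition state, the product end: N7 -0.32, -0.34, -0.54; C2 -0.24, -0.03, -0.12; H1 0.31, 0.22, 0.13; O1 -0.57, -0.62, -0.48; C8 0.21, 0.26, 0.30; C4 -0.24, -0.35, -0.24.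

C4 is joined to a methyl group on one side and to the carbon C8 that bears the hydroxyl group on the other, and of the three places it is at the transition state that C4 is most negative: by 0.11 e against the reactant end of the path, by 0.11 e against the product end. C2 is the carbon of partner A that is drawn with the negative formal charge, next to the nitrogen N7; among the named atoms C2 has become more positive by 0.21 e on the way to the transition state, more than any other. For the carbon-nitrogen fragment counted whole, partner A as a whole bears a net charge of +0.37 e at the transition state: it has given up that much negative charge to the other partner.

Reactant end of the path, transition state, product end: in that order, the sum of the Wiberg orders of the changing bonds that end at one atom: C4 (C2-C4 and C4-C8): 0.98, 0.82, 1.00, the transition state's the lowest of the three; C2 (C2-H1, C2-C4 and C2-N7): 1.85, 2.55, 2.97, the transition state's neither the lowest nor the highest of the three by as much as 0.10.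

Lowest at the transition state, by 0.10 or more against both ends, in 95, neither lowest nor highest by that much in 5, highest in 0: that is how the sum of the orders of an atom's changing bonds stands in every 100 named atoms, in the steps computed for this set as this one was, that have two or more such bonds and are more negative at the transition state than at either end of the path; C4 is among the 95 with the lowest sum at the transition state.

For the passage of H1 and of the ethyl group onto C2, the computed path has a barrier in electronic energy above the separated molecules at ωB97M-V/def2-TZVP//B3LYP-D3(BJ)/def2-SVP in the gas phase that comes to 34.7 kcal/mol.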